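Notes to self on a pair of acyl shifts. As drawn, `C[C:3](=[O:6])[C:1](O)(O)[CH:7]=O` has C1 carrying two hydroxy groups, with the ketone carbon C3 (methyl on it, double bond to O6) on one side and the carbonyl carbon C7 on the other. The product is `C[C:3]([O:6][CH:7]=O)=[C:1](O)O`. C7-O6 forms and C1-C7 breaks. C1-C3 rises to a double bond and C3-O6 drops to a single bond. The four reacting atoms C1, C3, O6 and C7 make up a ring of four at the saddle point.

The second member is `C[C:3](=[O:6])[C:1](O)(O)[C:7](=O)O`, giving `C[C:3]([O:6][C:7](=O)O)=[C:1](O)O`. The one change is the group on C7: hydrogen in one member, hydroxy in the other. That puts the change directly on the migrating carbon, the atom that gets one bond and gives up another.

What would one guess from the structures alone? The forecaster reasoned that a formyl carbon should accept the attack of O6 readily. It reasoned that donation from the hydroxy oxygen would soften the positive character of a carboxyl carbon, so that O6 would have to work harder there. The forecaster thought that the hydroxy group would also find less room than a hydrogen in the tight four-membered arrangement. The two products were expected to be of like energy, so the forecaster assumed that the transition states would decide the gap. It therefore expected the formyl member to have the lower barrier and the gap to be of moderate size.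

Convention for everything below: barriers are counted from the reactant as the data set optimised it on its own; unless something else is named they are given in electronic energy, in the gas phase, at B3LYP-D3/TZVP. The energies are the RGD1 data set's own, at B3LYP-D3/TZVP; the set assigned each saddle point to its reaction with a trained classifier and reports no path followed from any of them at a DFT level; bond orders and charges are ours, at B3LYP-D3(BJ)/def2-SVP on the data set's geometries.

On which member lies below: the blind forecast that the hydrogen member would have the lower barrier holds: the barrier in electronic energy at B3LYP-D3/TZVP in the gas phase (above the reactant as the data set optimised it on its own) for the hydrogen member, 47.0 kcal/mol, is lower than that for the hydroxy member, 65.4 kcal/mol. The calculation gives the difference directly: the barrier in electronic energy at B3LYP-D3/TZVP in the gas phase (above the reactant as the data set optimised it on its own) of the hydroxy member lies 18.4 kcal/mol above that of the hydrogen member. On the size of the gap: the blind forecast of 3.0 kcal/mol for the gap by which the hydrogen member would lie below the other, both barriers taken in electronic energy at B3LYP-D3/TZVP in the gas phase (above the reactant as the data set optimised it on its own), came out 15.4 kcal/mol too small.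

Now the two saddle points side by side. A note on definitions: the bond orders are of Wiberg's kind, in the IAO basis and the charges are IAO charges, at B3LYP-D3(BJ)/def2-SVP on the data set's geometries. The changed group sits on C7, and the bond to ask about next is C7-O6. The calculation finds that C7-O6 at the transition state of the hydrogen member, 1.64 Å, is longer than that bond at the transition state of the hydroxy member, 1.56 Å. What does not distinguish the pair: the two members are about the same in the C1-C7 distance and the charge on C1, all at the transition state. On position, the transition state of the hydrogen member is central, and the transition state of the hydroxy member is late.

Charges next, taking C7 itself. The calculation finds that the charge on C7 at the transition state of the hydrogen member, 0.27 e, is more negative than that at the transition state of the hydroxy member, 0.56 e. For its new bonding partner, the charge on O6 at the transition state of the hydrogen member, -0.35 e, is more negative than that at the transition state of the hydroxy member, -0.32 e.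

The product side is worth writing down as well. The calculation finds that the reaction energy in electronic energy at B3LYP-D3/TZVP in the gas phase (between the molecules of the two sides, each as the data set optimised it on its own) for the hydroxy member, 7.9 kcal/mol, is higher than that for the hydrogen member, -0.4 kcal/mol. At this level the two products, each counted from its own reactant, lie further apart in energy than the forecaster expected.

Which C7-O6 distance at the transition state goes with which barrier in this pair?

In this pair the lower barrier in electronic energy at B3LYP-D3/TZVP in the gas phase goes with the longer C7-O6 distance at the transition state.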